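The reactant is an open chain in which an allylic ether oxygen joins a butenyl group, ending in a methyl group, to a vinyl carbon whose alkene neighbour carries a primary amide. The product is an aldehyde with a terminal vinyl group.

`C/[CH:9]=[CH:1]/[CH2:6][O:4]/[CH:3]=[CH:7]/C(N)=O>>C[C@@H:9]([CH:1]=[CH2:6])[C@@H:7](C(N)=O)[CH:3]=[O:4]`

As drawn, C7-C9 forms and O4-C6 breaks, and the reacting atoms make a ring of six atoms, a chair, at the transition state.

Atom by atom, the IAO charge, at B3LYP-D3(BJ)/def2-SVP, in e at the reactant end of the path, then at the transition state, then at the product end: C7 -0.28, -0.26, -0.20; C3 0.12, 0.17, 0.27; O4 -0.31, -0.42, -0.39; C6 -0.04, -0.13, -0.29; C1 -0.17, -0.17, -0.12; C9 -0.10, -0.03, -0.09.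

O4 is the ether oxygen of the reactant, bonded to the allylic methylene carbon C6 on one side and to the vinyl carbon C3 on the other, and it is the aldehyde oxygen of the product. In the calculation, the largest shift toward negative charge among the labelled atoms on the way to the transition state is O4's: 0.11 e.

Again reactant end, transition state, product end of the path: the Wiberg orders (IAO basis, at B3LYP-D3(BJ)/def2-SVP) of the bonds that change: C7-C9 0.00, 0.27, 0.98; O4-C6 0.92, 0.35, 0.00; C3-O4 1.12, 1.46, 1.90; C6-C1 1.03, 1.44, 1.97; C7-C3 1.74, 1.42, 0.98; C1-C9 1.91, 1.48, 1.01.

C7 is the alkene carbon that bears the amide group, and C9 is the alkene carbon that bears the methyl group; in the product both are stereocentres joined by a single bond. The computed orders show that of the bonds that form or break, O4-C6, which breaks, has come furthest at the transition state, 62% of its change in bond order, and C7-C9, which forms, least, 28%.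

The transition state has a single imaginary frequency of 377i cm-1; of the stretching of the two forming and breaking bonds in that mode O4-C6 makes up the largest share, 59%.

Added up over the changing bonds that end at one atom, the Wiberg orders at the reactant end of the path, at the transition state and at the product end come to: O4 (O4-C6 and C3-O4): 2.04, 1.81, 1.90, at the transition state neither lowest nor highest by as much as 0.10.

For the passage of the allyl vinyl ether chain through the six-membered chair, the calculation gives a 32.0 kcal/mol barrier in electronic energy above the reactant at its lowest located minimum at ωB97M-V/def2-TZVP//B3LYP-D3(BJ)/def2-SVP in the gas phase.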